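The forecaster's first thought on seeing the structures, `Nc1oc2[c:5](cc(cc2n1)[C@@H]1CC(c2ccccc2Br)=NN1C(C)=O)[Cl:1].c1cc[n-:2]c1>>c1(ccccc1C1=NN([C@@H](C1)c1cc2nc(oc2[c:5](-[n:2]2cccc2)c1)N)C(=O)C)Br.[Cl-:1]`: the ring around C5 should offer no good place for the incoming charge. The step is an attack of an anion at an aromatic carbon that carries a halogen.

The forecaster reasoned that no group ortho or para to C5 could hold that charge. It concluded that a stable addition intermediate was unlikely. A single concerted transition state was expected instead, with chloride leaving during the attack. The forecaster judged the help from the fused ring to be weak, with pull from its oxygen and nitrogen offset by donation from that oxygen and the amino group. The forecaster pictured the pyrrolide as a moderate nucleophile, with its charge spread over its ring. In the gas phase the partners should cling together through weak contacts to ring hydrogens or the amino group, and losing that binding at the transition state would push the barrier up. Chloride should be a decent leaving group, but the weak activation should make for a real barrier all the same.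

On geometry, the forecaster reasoned that an unactivated ring and a stabilized nucleophile should give a nearly formed C5-N2 bond at the saddle point. The C5-Cl1 bond was expected to be clearly stretched there, with departure of the chloride coupled to the attack.

Now the calculation. The origin of both geometries and energies is a neural network potential named OrbMol v2. Values are gas-phase electronic energy, counted from the partners' complex.

This step has a barrier of 24.6 kcal/mol. The blind forecast of 26.0 kcal/mol for the barrier ended up 1.4 kcal/mol too high. The overall energy change comes out as a reaction energy of -37.0 kcal/mol from the first minimum to the last, the products staying together as one complex. The start is one located arrangement of the partners, in one conformer, which need not be the lowest.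

Next, the two bonds. GFN2-xTB supplied the Wiberg bond orders and the charges. The calculation puts them at C5-N2 with a bond order of 0.48 in the transition structure and C5-Cl1 with a bond order of 0.89.

Now C5-N2, the bond that forms. The optimised structures give C5-N2 at 1.41 Å at the product end of the path and C5-N2 at 1.86 Å at the saddle. The guess of 1.80 Å for C5-N2 proved 0.06 Å too short.

Next comes C5-Cl1, the bond that breaks. The geometries show C5-Cl1 of length 1.73 Å at the reactant end of the path and C5-Cl1 at 1.80 Å in the transition state. The guess of 2.15 Å for C5-Cl1 came out 0.35 Å too long. The potential approximates ωB97M-V with def2-TZVPD. To agree with DFT on similar steps, the energy of the saddle point was lowered by three tenths of a kcal/mol.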